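The question: what does exchanging the methoxycarbonyloxy group of `C#CCOC(=O)OC` for a 2-fluorophenyl group, which gives `C#CCc1ccccc1F`, do to the addition of `O=C=C(F)F` across the triple bond?

Both reactions keep the ketene partner, the terminal triple bond and the methylene carbon beside it. The methoxycarbonyloxy member runs as drawn in `O=[C:3]=[C:8](F)F.COC(=O)OC[C:5]#[CH:6]>>COC(=O)OC[C:5]1=[CH:6][C:3](=O)[C:8]1(F)F`, and the other member differs only in the group on that methylene carbon. C8, the carbon with the two fluorines, forms a new bond to C5, and C3, the carbonyl carbon of the ketene, forms a new bond to the terminal carbon C6, in the same step. C8-C3 drops to a single bond, and C6-C5 goes from triple as drawn to double as drawn. The product holds a four-membered ring.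

The varied group stands on the methylene carbon bonded to C5. That methylene carbon separates it from C5, an atom that gains a bond, and C6 lies beyond C5. How high is the barrier in each member? Does the change show at C8-C5, the new bond at C5, or at C3-C6, the new bond at the far end?

The level is ωB97M-V/def2-TZVP//B3LYP-D3(BJ)/def2-SVP in the gas phase, the energies are given in electronic energy and a barrier is counted from the complex of the two partners, unless something else is named. From the methoxycarbonyloxy member to the 2-fluorophenyl member the barrier in electronic energy above the complex of the two partners at ωB97M-V/def2-TZVP//B3LYP-D3(BJ)/def2-SVP in the gas phase goes down by 2.6 kcal/mol, from 13.8 kcal/mol to 11.2 kcal/mol.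

The transition states come next. The new bond at C5 is the one to look at now: C8-C5 at the transition state of the methoxycarbonyloxy member, 2.81 Å, is longer than that bond at the transition state of the 2-fluorophenyl member, 2.77 Å. Bond orders are Wiberg bond orders in the IAO basis, at B3LYP-D3(BJ)/def2-SVP. What about C3-C6, and how far has each new bond come? The two members are about the same in the C3-C6 distance, the share of its change in bond order that C8-C5 has made and the share of its change in bond order that C3-C6 has made, all at the transition state. Which of the two new bonds has come further within each member? Member by member, C3-C6 is further along than C8-C5 at the transition state of the methoxycarbonyloxy member, and at the transition state of the 2-fluorophenyl member, C8-C5 is less advanced than C3-C6. Where on the path do these saddle points lie? The transition state is early in both members.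

And where does the step end? The reaction energy in electronic energy between the minima at the two ends of the path at ωB97M-V/def2-TZVP//B3LYP-D3(BJ)/def2-SVP in the gas phase for the methoxycarbonyloxy member, -69.4 kcal/mol, and that for the 2-fluorophenyl member, -69.2 kcal/mol, are about the same.

The geometry calculation carries barriers of its own, and it comes to a barrier of 10.5 kcal/mol in electronic energy above the complex of the two partners at B3LYP-D3(BJ)/def2-SVP in the gas phase for the methoxycarbonyloxy member. Beside it stands a barrier of 9.0 kcal/mol in electronic energy above the complex of the two partners at B3LYP-D3(BJ)/def2-SVP in the gas phase for the 2-fluorophenyl member.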